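`C/[N+:6]([CH2-:7])=[CH:2]\C#N.C/[CH:3]=[CH:4]/C#N>>C[N:6]1[CH2:7][C@@H:4](C#N)[C@H:3](C)[C@@H:2]1C#N`

`C/[N+:6]([CH2-:7])=[CH:2]\C#N.C/[CH:3]=[CH:4]/[N+](=O)[O-]>>C[N:6]1[CH2:7][C@H:4]([N+](=O)[O-])[C@@H:3](C)[C@H:2]1C#N`

One class holds both reactions shown: taken from left to right as drawn, either one is a 1,3-dipolar cycloaddition of an azomethine ylide to an alkene.

Both left-hand sides hold the same ylide: C7, a methylene end with a formal negative charge, is bonded to N6, which bears a methyl group and a formal positive charge and is double-bonded to C2, the carbon with the ylide's cyano group. Beside each ylide stands an alkene whose double bond joins C3, the carbon with a methyl group, to C4. Each right-hand side is one molecule, a five-membered ring holding one nitrogen atom. In both reactions two bonds form, C2-C3 and C7-C4, and the ring runs N6, C2, C3, C4, C7. The C3-C4 double bond drops to a single bond. The double bond at the ylide's nitrogen is single on the right-hand side, and the ylide's formal charges are gone. No two atoms bonded on the left-hand side are unbonded on the right-hand side. The one group changed is the substituent on C4: a cyano group in the cyano member, a nitro group in the nitro member. On the left-hand side it sits on the alkene carbon C4, on the right-hand side on the ring carbon C4, in both cases directly on an atom whose bonds change.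

The level B3LYP-D3(BJ)/def2-SVP and electronic energy are common to the four reaction energies; the same structures, those optimised in the gas phase, are used in both media; reaction energies are ranked with their signs, the more negative being the lower, and not ranked at 1.0 kcal/mol or less apart; one definition serves both members: right-hand side less left-hand side, taken between the separate, relaxed molecules of the two sides.

The cyano member has a reaction energy of -53.9 kcal/mol in the gas phase, the nitro member one of -57.4 kcal/mol; the difference comes to 3.5 kcal/mol, and the lower value belongs to the nitro member.

In a conductor-like polarizable continuum model of toluene the cyano member shows a reaction energy of -51.2 kcal/mol, the nitro member one of -54.4 kcal/mol; the difference comes to 3.2 kcal/mol, and the lower value belongs to the nitro member.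

The nitro member's reaction energy less the cyano member's equals the energy of an exchange on paper, in which the nitro member's reaction runs forwards and the cyano member's backwards.

The cyano member's reaction energy shifts by +2.7 kcal/mol between the gas phase and the conductor-like model of toluene; the nitro member's shifts by +3.0 kcal/mol; the difference between the two changes by 0.3 kcal/mol, from -3.5 kcal/mol to -3.2 kcal/mol.

For 381 pairs from 354 reactions of the class, 0.3 kcal/mol is the median size of a difference's change, 2.3 kcal/mol that of a reaction energy's shift; in eight pairs out of ten the change is 0.5 kcal/mol or less; a lower member can be named in the gas phase in 298 pairs: in the conductor-like model of toluene the same member is lower in 288, the other in none, and the call is too close in 10; this pair is part of that count.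

If a further pair from the class is to be judged, take the difference as it stands in the gas phase and use that value in the conductor-like model of toluene: eight pairs out of ten stay within 0.5 kcal/mol; the ranking is kept in 288 of 298 ranked pairs; one reaction energy alone shifts by 2.3 kcal/mol in the median, at least double the 0.3 kcal/mol of a difference; whether the continuum model is right in itself, these counts do not say.

This pair's own difference changes by 0.3 kcal/mol between the two settings, within the rule's 0.5 kcal/mol; the ranking is the same both times: the nitro member lies lower in the gas phase and in the conductor-like model of toluene.

How often such an estimate holds was counted on some computed cases of the class; for further cases it may hold less often.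

On the same geometries the more reliable ωB97M-V/def2-TZVP gives gas-phase reaction energies of -62.6 kcal/mol for the cyano member and -65.1 kcal/mol for the nitro member.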